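`CC[C:1](C)=[N+:5]=[N-:8].C[C:2]#[C:4]C(F)(F)F`

How does this diazo compound add to this alkyne, and how high is the barrier?

Start with the groups on the atoms that react. The diazo carbon C1 carries an ethyl group and a methyl group. It is double-bonded to N5, which has a formal plus charge and is double-bonded to the terminal N8, which has a formal minus charge. In the alkyne, C2 and C4 are joined by a triple bond; C2 carries a methyl group and C4 carries a trifluoromethyl group. Written out with these labels, the reaction is `CC[C:1](C)=[N+:5]=[N-:8].C[C:2]#[C:4]C(F)(F)F>>CC[C@@:1]1(C)[N:5]=[N:8][C:2](C)=[C:4]1C(F)(F)F`.

Now read across the arrow. The left side holds two partners and the right side holds one product, and every atom of both partners is still there: both nitrogens stay in the molecule. The product contains a ring of five atoms, with C1, N5, N8, C2 and C4 in that order around it. Two new bonds close this ring. C1-C4 forms between the diazo carbon and the carbon bearing the trifluoromethyl group, and N8-C2 forms between the terminal nitrogen and the carbon bearing the methyl group. So the methyl end of the alkyne ends up on nitrogen and its trifluoromethyl end ends up on carbon. C1-N5 drops to a single bond. N5 and N8 are drawn with a double bond between them on both sides of the arrow, and in the product neither bears a formal charge. C1 now carries four different substituents, namely the ethyl group, the methyl group, N5 and C4, and it is drawn as a stereocentre. Both new bonds belong to the same step. At the transition state of this step the reacting atoms form a ring of five atoms.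

Energies are electronic, at B3LYP-D3(BJ)/def2-SVP; the barrier is counted from the complex of the two partners; each number in a solvent rests on single points at the gas-phase geometries and is set against the gas phase; 0.5 kcal/mol or less counts as about the same. For this step the calculation finds a barrier of 11.6 kcal/mol in the gas phase. With the conductor-like model, acetonitrile leaves the barrier unchanged to the tenth of a kcal/mol; toluene leaves it unchanged to the tenth of a kcal/mol: both count as about the same as in the gas phase. With SMD, acetonitrile raises the barrier by 0.2 kcal/mol; toluene raises it by 0.4 kcal/mol: both count as about the same as in the gas phase. For each solvent the two continuum models, the conductor-like one and SMD, give barriers within 0.5 kcal/mol of each other. By charge is meant the IAO charge. The labelled atoms are C1, the nitrogens N5 and N8, and the alkyne carbons C2 and C4; at them C1-C4 and N8-C2 form, C1-N5 drops to a single bond, and C4-C2 goes from a triple to a double bond. At the transition state the labelled atoms bear 0.17 e less charge, signs aside, than at the reactant end of the path. Take 100 steps computed alike whose labelled atoms bear over 0.10 e less charge, signs aside, at the transition state: acetonitrile in the conductor-like model lowers the barrier in 31 of them, leaves it about the same in 36 and raises it in 33; this step is among the 36 with about the same barrier; in SMD acetonitrile leaves this step's barrier about the same.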